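Read off the structures, `O=[N+]([O-])c1cccc([N:4]=[N+:1]=[N-:6])c1.C[C:8]#[C:3]Br>>C[c:8]1[n:4](-c2cccc([N+](=O)[O-])c2)[n:1][n:6][c:3]1Br` puts an aryl ring on N4, a methyl group on C8 and a bromine atom on C3.

As drawn, from left to right, this step is a 1,3-dipolar cycloaddition of an azide to an alkyne.

What are the two molecules on the left? The first, `[N-:6]=[N+:1]=[N:4]c1cccc([N+](=O)[O-])c1`, is an aryl azide: a chain of three nitrogens in which N4 is bonded to the ring, N1 stands in the middle with a formal positive charge, and N6 stands at the end with a formal negative charge. The ring also bears a nitro group, meta to the carbon that holds N4. The second, `C[C:8]#[C:3]Br`, is a bromoalkyne, whose triple bond C8-C3 joins two carbons that carry no hydrogen.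

What stands on the right? One neutral molecule, `C[c:8]1[c:3](Br)[n:6][n:1][n:4]1-c1cccc([N+](=O)[O-])c1`, a triazole. Its five-membered ring runs N4, N1, N6, C3, C8 and back to N4, with three nitrogens side by side and two carbons side by side. The formal charges drawn on N1 and N6 are gone.

Which bonds are new, and which are gone? Two bonds form: N4-C8 and N6-C3. Each joins an end of the azide chain to one carbon of the alkyne. The nitrogen with the aryl ring meets the carbon with the methyl group, and the terminal nitrogen meets the carbon with the bromine atom. No bond is drawn as broken outright. C8-C3 is a triple bond on the left and a ring bond on the right.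

The energies are electronic, in the gas phase; both levels are run on one set of geometries, from B3LYP-D3(BJ)/def2-SVP; each reaction energy is taken between the separate, relaxed molecules of the two sides.

The reaction energy of this step is -72.3 kcal/mol at B3LYP-D3(BJ)/def2-SVP, -65.7 kcal/mol at B3LYP-D3(BJ)/def2-TZVP, a shift of +6.6 kcal/mol.

For this class (427 counted steps), shifts run from +7.1 kcal/mol to +9.3 kcal/mol in eight cases of ten, with a median of +8.2 kcal/mol; this step, one of those counted, lies under that span.

As to a further step of the class, the estimate of the reaction energy at B3LYP-D3(BJ)/def2-TZVP is the value at B3LYP-D3(BJ)/def2-SVP plus 8.2 kcal/mol, with a margin of 1.1 kcal/mol, that span's farthest reach from its median; such a margin covers the move from one level to the other and says nothing of the error left at the second.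

This step by the rule: -72.3 kcal/mol plus 8.2 kcal/mol comes to -64.1 kcal/mol; the calculation at B3LYP-D3(BJ)/def2-TZVP has -65.7 kcal/mol; the difference, 1.6 kcal/mol, is outside the margin.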